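How high is the barrier for this one step? I write the step down. `c1cn(C[C@H]2CN2Cc2c[n:7]c3ccccc3c2)c(nc1C(F)(F)F)=O.c1c([CH2:8][Br:5])ccc(c1)F>>c1[n+:7]([CH2:8]c2ccc(cc2)F)c2ccccc2cc1CN1C[C@@H]1Cn1ccc(C(F)(F)F)nc1=O.[Br-:5]`

The change drawn is an SN2 attack on an alkyl halide by the ring nitrogen of a pyridine-type ring.

Now I read the drawing. Which atoms react? N7 is the ring nitrogen of the fused heteroarene in the substrate. It is bonded to two ring carbons, and one of them is a fusion carbon. C8 is the methylene carbon of the fluorobenzyl bromide. It carries Br5 and a phenyl ring with fluorine in the para position.

The substrate has three other nitrogens. One sits in a three-membered ring. Two sit in the ring with the carbonyl and the trifluoromethyl group. I set those aside. The drawing changes nothing there.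

Two bonds change. N7-C8 forms. C8-Br5 breaks. In the product N7 carries a formal positive charge, and Br5 stands alone as bromide.

I have two questions before the energy. What do these two bonds look like at the saddle point? Which partner gives up charge there?

I fix the outer pictures. The reactant has C8-Br5 of length 1.96 Å at the reactant end of the path. The product has N7-C8 at 1.49 Å at the product end of the path. Now the picture between them. The transition state shows 1.96 Å for N7-C8 and 2.60 Å for C8-Br5 at the transition state.

I need a convention here: GFN2-xTB yielded both the charges and the Wiberg bond orders. How far has each bond changed at the transition state? I read N7-C8 with a bond order of 0.38 in the transition structure and C8-Br5 with a bond order of 0.42.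

Now the charge. In this picture, the substrate has given up charge at the saddle point, and the fluorobenzyl bromide has taken up charge at the transition state.

The bonds are settled for me. I turn to the energy. I need a second convention: the zero is the complex of the two partners, in gas-phase free energy (low modes treated after Grimme, at 298 K and 1 atm), save where noted. A neural network potential named OrbMol v2 produced the geometries and energies. Back to my opening question: the computation shows a barrier that comes to 31.4 kcal/mol. The path started from one initial conformer. The potential mimics ωB97M-V in def2-TZVPD.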